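The bonds that change stand in `c1(ccc(c(Cl)c1)-n1c(nnn1)SCC(Nc1c(cc(cc1)C#CC1(CC1)[C:8]([O-:6])=O)Cl)=O)C1CC1.C[CH2:3][Br:5]>>C1(CC1)c1ccc(-n2c(SCC(=O)Nc3c(Cl)cc(C#CC4([C:8](=O)[O:6][CH2:3]C)CC4)cc3)nnn2)c(c1)Cl.[Br-:5]`: O6-C3 forms and C3-Br5 breaks. What happens here is a halide displacement at carbon by a carboxylate. I read the two partners. O6 carries the negative charge and is bonded to C8. C3 is the methylene carbon of the bromoethane, and it carries Br5. In the product `c1(Cl)c(ccc(C#CC2([C:8](=O)[O:6][CH2:3]C)CC2)c1)NC(=O)CSc1n(nnn1)-c1c(cc(cc1)C1CC1)Cl`, O6 bridges C3 and C8. Br5 stands alone as bromide.

One saddle point lies between these two sides. How high is it? The word barrier hides several choices. Which kind of energy do I quote? From which zero do I count? I fix my convention: the zero is the separate molecules, with gas-phase electronic energy, except where stated. OrbMol v2 (a neural network potential) gave the energies and structures. I take that number now: the saddle point carries a barrier of 5.8 kcal/mol in electronic energy above the isolated molecules. The path was traced from a single initial conformer.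

Next comes the kind of energy. I go straight from bare electronic energy to free energy. In the treatment of low modes after Grimme, each vibration's entropy lies between that of a harmonic oscillator and that of a free rotor, the softer vibrations standing closer to the rotor, while zero-point energy and enthalpy stay harmonic. On this footing the same saddle point carries a barrier of 18.6 kcal/mol in free energy (low modes treated after Grimme, 1 atm and 298 K) above the separated molecules. Put as a shift, free energy in place of electronic energy lifts the barrier measured from the separated molecules by 12.8 kcal/mol.

Now the zero. The two partners also form a minimum of their own on the reactant side, held together as one unit. What do I get if I count from there? I return to electronic energy for this. The same saddle point then carries a barrier of 17.9 kcal/mol in electronic energy above the complex of the two partners. The electronic barrier is 12.1 kcal/mol higher from the complex of the two partners than from the separate molecules. I turn to free energy once more, and the saddle point carries a barrier of 17.2 kcal/mol in free energy above the complex of the two partners. The potential was fitted to ωB97M-V in def2-TZVPD.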